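On seeing the structures, the forecaster thought of a one-molecule shift in which an alkyl carbon would swap one neighbour for the next. Let us put the reaction on the board, `OC(O)C[CH2:6][N+:4]#[C-:3]>>OC(O)C[CH2:6][C:3]#[N:4]`, and read it ourselves. In the reactant `OC(O)C[CH2:6][N+:4]#[C-:3]` the methylene carbon C6 is bonded to N4, and N4 carries the terminal carbon C3. In the product `OC(O)C[CH2:6][C:3]#[N:4]` the same methylene carbon is bonded to C3, and N4 is the terminal atom. Two bonds change: C6-C3 forms and C6-N4 breaks. The three reacting atoms form a three-membered ring at the saddle point. The chain beyond C6 is one more methylene and then a carbon bearing two hydroxyl groups.

Now the reasoning from the structures alone. The forecaster pictured C6 bridging N4 and C3 at the saddle point. It reasoned that the two hydroxyl groups sit too remote from C6 to conjugate with it, so that they should matter only through a slight inductive effect. The barrier was therefore expected to sit close to that of a plain primary alkyl analogue. The forecaster argued that this barrier should be high because the old bond to C6 would have to be largely given up before the new one could pay much back. It reasoned that the stability of the product side should push the transition state toward the reactant side, but that the symmetric bridge should keep it central. For the geometry, the forecaster expected C6-N4 to be stretched and expected C6-C3 to be the longer of the two contacts.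

We turn to the calculation, geometry before energy. The bridged structure that the calculation gives has lengths of 1.83 Å for C6-C3 and 1.89 Å for C6-N4 at the transition state. The forecaster's guess that C6-C3 would be the longer of the two contacts does not hold. A word on definitions as we go to bond orders: charges are IAO charges and bond orders are Wiberg bond orders in the IAO basis, at B3LYP-D3(BJ)/def2-SVP on the data set's geometries. The calculation gives C6-C3 with a bond order of 0.54 at the transition state and C6-N4 with a bond order of 0.44. On how far each has changed: C6-C3 has made 49% of its change in bond order, and C6-N4 has made 58% of its change in bond order. For the pair as a whole, the two forming and breaking bonds have made 54% of their change in bond order on average, and the calculation gives a synchronicity of 0.91 at the transition state. For the three ring atoms it gives C3 with a charge of -0.10 e at the transition state, C6 with a charge of -0.12 e and N4 with a charge of -0.21 e.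

Next we ask how high the saddle point lies, and for that we fix the convention: barriers are counted from the reactant as the data set optimised it on its own; unless something else is named they are given in electronic energy, in the gas phase, at B3LYP-D3/TZVP. Bond orders and charges are ours, at B3LYP-D3(BJ)/def2-SVP on the geometries of the RGD1 data set; the energies are that set's own, at B3LYP-D3/TZVP; the set assigned the saddle point to this reaction with a trained classifier, and it reports no path followed from it at a DFT level. For the forward direction the calculation gives a 40.4 kcal/mol barrier in electronic energy at B3LYP-D3/TZVP in the gas phase (above the reactant as the data set optimised it on its own). Between the two sides it gives a reaction energy in electronic energy at B3LYP-D3/TZVP in the gas phase (between the molecules of the two sides, each as the data set optimised it on its own) that comes to -22.2 kcal/mol. For the way back it gives a 62.6 kcal/mol reverse barrier in electronic energy at B3LYP-D3/TZVP in the gas phase (above the product as the data set optimised it on its own).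

Now we go through the items one at a time. On the height: the blind forecast of 39.0 kcal/mol for the barrier in electronic energy at B3LYP-D3/TZVP in the gas phase (above the reactant as the data set optimised it on its own) was 1.4 kcal/mol too low, which counts as a hit. On the forming bond: the blind forecast of 1.95 Å for C6-C3 at the transition state was 0.12 Å too long, which counts as a hit. On the breaking bond: the forecast of 1.85 Å for C6-N4 was 0.04 Å too short, which counts as a hit. On the position of the saddle point: the blind forecast that the transition state would be central holds: this is a central transition state.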